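Notes to self, reading the drawing of `C=CC[N+:5](=[CH2:1])[O-:8].Cl[C:3]#[CH:7]>>C=CC[N:5]1[CH2:1][C:3](Cl)=[CH:7][O:8]1` at the reacting atoms: N5 carries an allyl group, C1 is a methylene end with two hydrogens, C3 carries a chlorine, C7 carries one hydrogen, and O8 is bonded to N5 alone.

The step drawn here, read from left to right, is a 1,3-dipolar cycloaddition of a nitrone to an alkyne.

Take the nitrone `C=CC[N+:5](=[CH2:1])[O-:8]` on its own. N5 has a positive formal charge and a double bond to C1, and O8 has a negative formal charge and a single bond to N5. The allyl group is joined to N5 through its methylene carbon, and its terminal carbon-carbon double bond stands unchanged on both sides of the arrow. So the three-atom unit that reacts is C1, N5 and O8.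

The partner `[CH:7]#[C:3]Cl` is an alkyne with a chlorine on one end and a hydrogen on the other. C3 and C7 share the triple bond, and both of them react.

Two bonds form, and each joins an end of the nitrone unit to an alkyne carbon. C1-C3 forms between the methylene end and the chlorine-bearing carbon. O8-C7 forms between the negatively charged oxygen and the hydrogen-bearing carbon. C1-N5 drops to a single bond, and C3-C7 drops to a double bond. At the saddle point the reacting atoms form a ring of five atoms.

The product `C=CC[N:5]1[CH2:1][C:3](Cl)=[CH:7][O:8]1` has a new five-membered ring, closed by the two new bonds. N5 and O8 are neutral in it and remain bonded to each other, N5 with its allyl group, and the ring double bond carries the chlorine at C3 and the hydrogen at C7.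

The geometries come from B3LYP-D3(BJ)/def2-SVP; the barriers, electronic energies in the gas phase, count from the separated molecules.

At M06-2X/def2-TZVP this step's barrier is 13.6 kcal/mol, at ωB97M-V/def2-TZVP 12.4 kcal/mol: a move by -1.2 kcal/mol.

Its class, 194 steps computed alike, has a median of -1.2 kcal/mol for that change, with eight of ten from -1.9 kcal/mol to -0.8 kcal/mol: this step lies inside that span.

Add the class's median to a barrier at M06-2X/def2-TZVP: in eight of ten or more of these steps the sum lay within 0.7 kcal/mol of the barrier at ωB97M-V/def2-TZVP; on a next step of the class allow for as much.

Held against this step: the sum, 12.4 kcal/mol, lies 0.0 kcal/mol from the barrier at ωB97M-V/def2-TZVP, 12.4 kcal/mol: inside the allowance.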